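Starting structures: `CO[C:6](C[CH:11]([C:13]#N)[OH:5])=[O:8]` for the first reaction, `C[CH:7]1C[C:4]1(N)[CH2:12][C:10](=O)O` for the second reaction. Notes to self: go through what each molecule is and which bonds form and break.

The first starting molecule is an open chain with three functional groups. At one end is a methyl ester. C6 is the ester carbon, O8 is its carbonyl oxygen, and the methoxy group is bonded to C6 too. An unlabelled methylene links C6 to C11. C11 has one hydrogen and carries a hydroxyl group (O5 with H5 on it) and a cyano group, whose carbon is C13. The nitrogen of the cyano group has no label and keeps its triple bond on both sides of the arrow.

The product is `CO[C:6](C[CH:11]=[O:5])([OH:8])[C:13]#N`. Reading it against the start: C6-C13 forms, O8-H5 forms, C11-C13 breaks, O5-H5 breaks. That is two bonds that form and two that break. Two other bonds change their order as drawn: C11-O5 rises to a double bond and C6-O8 drops to a single bond. New at the end is an aldehyde at C11, where the hydroxyl and cyano groups used to be. C6 now has four single bonds: to the methoxy group, to the new hydroxyl group on O8, to the cyano carbon C13 and to the methylene. The ester carbonyl is gone. In words, the cyano group moves from C11 to C6 and H5 moves from O5 to O8. At the transition state the atoms C6, O8, H5, O5, C11 and C13 form a ring of six atoms.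

The second starting molecule contains a three-membered carbon ring. The ring is made of C7, C4 and an unlabelled methylene. C7 carries a methyl group and one hydrogen. C4 carries an amino group and a side chain, which is the methylene C12 followed by the carboxylic acid carbon C10.

The product is `C[CH:7](C[C:4](N)=[CH2:12])[C:10](=O)O`. Here C7-C10 forms, C4-C7 breaks, C12-C10 breaks, so one bond forms and two break. C4-C12 rises to a double bond. At the end the small ring is open and the molecule is a chain. C4 keeps the amino group, is double-bonded to C12, now a terminal methylene, and is still joined to the old ring methylene. C7 keeps its methyl group and its hydrogen and now bears the carboxylic acid group. In words, the acid group moves from C12 to C7. At the transition state C7, C10, C12 and C4 form a ring of four atoms.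

Alike, read off the drawings: each reaction shifts a carbon-based group, the cyano group in one and the carboxylic acid group in the other, to a carbon two bonds away along the skeleton. Each also leaves a new double bond at the carbon the group departed from. Not alike: the new double bond is carbon-oxygen in the first reaction and carbon-carbon in the second reaction. The receiving carbon is a carbonyl carbon in the first reaction and a ring carbon in the second reaction. The functional groups differ throughout, there is a ring at the start of the second reaction alone, and the rings at the two transition states have six and four atoms.

On the point these notes sort by, one or more of the bonds that form or break in the first reaction end at a hydrogen atom, in the second reaction none does; both start from one molecule and end as one.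

How high is each barrier, and how does it read in each of the five kinds of energy?

Each barrier is counted from the minimum at the reactant end of the path; all stand at ωB97M-V/def2-TZVP on geometries from B3LYP-D3(BJ)/def2-SVP in the gas phase. Temperature 298.15 K; zero-point and thermal terms from the frequencies at B3LYP-D3(BJ)/def2-SVP. For the first reaction, in kcal/mol: 56.3 in electronic energy, 53.8 with zero-point energy, 53.7 as an enthalpy, 54.7 as a free energy (harmonic, 1 atm), 54.2 as a free energy (low modes after Grimme, 1 M). From electronic energy to free energy, the second reaction's barrier in kcal/mol reads 52.3, 50.4 (zero-point energy added), 50.1 (enthalpy), 51.4 (free energy, harmonic, 1 atm), 51.1 (free energy, low modes after Grimme, 1 M).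

What does zero-point energy do to each? In the calculation, zero-point energy shifts the first reaction's barrier by -2.5 kcal/mol and the second reaction's by -1.9 kcal/mol; 0.6 kcal/mol lies between the two steps, and the lower one is the first reaction's. Next, going from enthalpy to free energy (harmonic, 1 atm) moves the first reaction's barrier by +1.0 kcal/mol and the second's by +1.3 kcal/mol: about the same step in both.

Where do the two zero-point steps stand among other computed reactions of their own sort? -2.5 kcal/mol is the first reaction's zero-point step; the 2,900 computed reactions from one molecule with a hydrogen among the atoms whose bonds form or break have a median of -3.7 kcal/mol, with the first tenth at -5.5 kcal/mol and the last at -2.6 kcal/mol: it lies above the last. Among the 4,051 computed reactions from one molecule with no hydrogen among the atoms whose bonds form or break the zero-point step has a median of -1.8 kcal/mol and its first and last tenth at -3.3 kcal/mol and -0.8 kcal/mol: the second reaction's, -1.9 kcal/mol, lies between these two tenths.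

Now the standard state. Moving the standard state from 1 atm to 1 M leaves both free-energy barriers as they are: in each reaction one species goes in and one saddle point comes out.

How does the gap between the two barriers look at the two ends of the series? Counted as the first reaction's barrier less the second's, the gap is +4.0 kcal/mol in electronic energy and +3.1 kcal/mol in free energy (low modes after Grimme, 1 M): it has moved by less than 1.0 kcal/mol.

How common is this ordering of the zero-point steps among such pairs? As in 81 of 100 pairs of this kind, the reaction with a hydrogen among the atoms whose bonds form or break has the lower zero-point step.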